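I start with the drawing. `C[Si](C)(C)[C:2]1=[CH:5][C@@H:6](C)[O:3]1>>C[Si](C)(C)[C:2](/[CH:5]=[CH:6]/C)=[O:3]` A trimethylsilyl group sits on C2. C5 carries one hydrogen. C6 carries one hydrogen and a methyl group. O3 is bonded to C2 and to C6. The ring as drawn has four atoms, three carbons and one oxygen, with one carbon-carbon double bond. The step drawn here, read from left to right, is a four-electron ring opening of a 2H-oxete. Now the bonds, one at a time. O3-C6 breaks. O3-C2 rises to a double bond. C5-C6 rises to a double bond. C2-C5 drops to a single bond. The silyl group stays on C2, and the methyl group stays on C6.

I have two questions. How high is the saddle point between these two structures? And which number do I mean when I say "the barrier"? I fix the convention now: unless something else is named, an energy here is an electronic energy at ωB97M-V/def2-TZVP on geometries from B3LYP-D3(BJ)/def2-SVP in the gas phase, and a barrier is counted from the reactant at its lowest located minimum.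

I begin with the bare electronic energy. The saddle point carries a barrier of 27.9 kcal/mol in electronic energy above the reactant at its lowest located minimum at ωB97M-V/def2-TZVP//B3LYP-D3(BJ)/def2-SVP in the gas phase. Next I write down a barrier of 26.0 kcal/mol in electronic energy with zero-point energy above the reactant at its lowest located minimum at ωB97M-V/def2-TZVP//B3LYP-D3(BJ)/def2-SVP in the gas phase. My following entry is a barrier of 26.2 kcal/mol in enthalpy above the reactant at its lowest located minimum at ωB97M-V/def2-TZVP//B3LYP-D3(BJ)/def2-SVP in the gas phase. Then I note a barrier of 25.7 kcal/mol in free energy (harmonic, 1 atm) above the reactant at its lowest located minimum at ωB97M-V/def2-TZVP//B3LYP-D3(BJ)/def2-SVP in the gas phase. I treat the low modes next. This entry is a barrier of 25.7 kcal/mol in free energy (low modes after Grimme, 1 atm) above the reactant at its lowest located minimum at ωB97M-V/def2-TZVP//B3LYP-D3(BJ)/def2-SVP in the gas phase.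

The standard state remains. A standard state fixes the reference concentration at which the free energy of each dissolved species is counted. I go back to the harmonic treatment and enter a barrier of 25.7 kcal/mol in free energy (harmonic, 1 M) above the reactant at its lowest located minimum at ωB97M-V/def2-TZVP//B3LYP-D3(BJ)/def2-SVP in the gas phase. With the Grimme treatment I reach a barrier of 25.7 kcal/mol in free energy (low modes after Grimme, 1 M) above the reactant at its lowest located minimum at ωB97M-V/def2-TZVP//B3LYP-D3(BJ)/def2-SVP in the gas phase.

Where does the count start? The reactant here is one molecule. The minimum at the reactant end of the path is a starting point of its own. From there the saddle point carries a barrier of 27.9 kcal/mol in electronic energy above the minimum at the reactant end of the path at ωB97M-V/def2-TZVP//B3LYP-D3(BJ)/def2-SVP in the gas phase.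

Now I look at where the step leads. The opening has a reaction energy of -22.8 kcal/mol in electronic energy between the minima at the two ends of the path at B3LYP-D3(BJ)/def2-SVP in the gas phase. It has a reaction energy of -18.1 kcal/mol in electronic energy between the minima at the two ends of the path at ωB97M-V/def2-TZVP//B3LYP-D3(BJ)/def2-SVP in the gas phase.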